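Student: I keep meeting several numbers for the barrier of one step, so what does "the barrier" mean here?

Tutor: Let us take one step and look at it as drawn: `o1[c:4](nc2ccc(Cc3ccc(F)cc3)cc21)[O-:1].C[CH2:6][Br:9]>>n1c2c(cc(cc2)Cc2ccc(F)cc2)o[c:4]1[O:1][CH2:6]C.[Br-:9]`. On the left, O1 carries the negative charge and sits on C4, and C4 lies between the ring nitrogen and the ring oxygen. That ring has five members and is fused to a benzene ring, and a methylene group links the fused system to a fluorophenyl ring. In the other molecule, C6 carries Br9 and a methyl group. On the right, O1-C6 is a new bond and Br9 stands alone as an anion. So O1-C6 forms and C6-Br9 breaks.

The change drawn is a substitution of halide by an aryloxide.

Between these two sides lies one saddle point. How high is it, in which kind of energy, and counted from what? Take one convention to begin with: gas-phase electronic energy is meant, counted from the separated molecules, where nothing else is named. The origin of both energies and geometries is a neural network potential, OrbMol v2. In this convention this step has a 7.9 kcal/mol barrier above the separate molecules, in electronic energy. The path was traced from one starting conformer.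

Now for the kind of energy, and next comes free energy. The treatment of low modes after Grimme gives each vibration an entropy between that of a harmonic oscillator and that of a free rotor, the softer the vibration, the closer to the rotor, while zero-point energy and enthalpy stay harmonic. With that treatment, the barrier counted from the separate molecules grows by 13.0 kcal/mol when free energy (low modes treated after Grimme, 1 atm and 298 K) takes the place of electronic energy. The step then has a 20.9 kcal/mol barrier above the isolated molecules, in free energy.

One question remains: does the count begin with the two molecules apart, or with the pair that they form? From the complex of the two partners the electronic barrier is 11.4 kcal/mol higher than from the separated molecules. Counted in that second way, the step has a 19.3 kcal/mol barrier above the partners' complex, in electronic energy. The same saddle point, in free energy, has a 20.5 kcal/mol barrier above the partners' complex, in free energy. The potential imitates ωB97M-V in def2-TZVPD.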